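`CS[C:1](=[S:2])[O:5][c:8]1ccccc1Cl`

C8-S2 has to be made and C8-O5 has to be broken in `CS[C:1](=[S:2])[O:5][c:8]1ccccc1Cl>>CS[C:1]([S:2][c:8]1ccccc1Cl)=[O:5]`.

As drawn, from left to right, this step is a 1,3 shift of an aryl group from oxygen to sulfur in O-aryl thiono compounds.

Which atoms carry the change, and what sits on them in the reactant? The labels mark four atoms: C1, S2, O5 and C8. C8 is a carbon of the benzene ring, and the ring carbon next to it bears chlorine. O5 links C8 to C1. C1 has three neighbours: O5 by a single bond, S2 by a double bond, and the sulfur of a methylthio group by a single bond. S2 has C1 as its sole neighbour.

How many sulfur atoms does the reactant hold? Two, and they differ in role: S2 is a reacting atom, while the other links C1 to the methyl group. The one oxygen atom of the molecule is O5.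

What is new in the product? S2 bears C8 and C1, and O5 bears C1 alone. O5-C1 rises to a double bond, and C1-S2 drops to a single bond.

Both barriers start from the reactant at its lowest located minimum; B3LYP-D3(BJ)/def2-SVP is the level of geometries, harmonic frequencies and energies alike; the gas is ideal, 1 atm, 298.15 K; in this class one molecule passes through the saddle point.

A free energy of activation holds more than the electronic barrier: the changes in zero-point energy and thermal enthalpy, and the entropy change times minus the temperature.

On this step a correction of -1.0 kcal/mol links the electronic barrier, 40.5 kcal/mol, to the barrier in free energy, 39.5 kcal/mol.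

Among 253 steps of this class the correction runs from -1.8 kcal/mol to -0.4 kcal/mol in four cases of five, with -1.1 kcal/mol as its median; the step told here lies inside that range.

Expect a further step's barrier in free energy to be its electronic barrier less 1.1 kcal/mol, with a margin of 0.7 kcal/mol, as in at least four of five counted steps of the class.

On this step the rule predicts 39.4 kcal/mol, the calculation finds 39.5 kcal/mol, 0.1 kcal/mol away, inside the margin.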